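What actually sits on the reacting atoms? In `O=[C:9]=[CH:1]F`, C1 carries a fluorine and a hydrogen, and it is double-bonded to C9, which carries only an oxygen besides. In `O=[C:8]=[CH:7]C(F)(F)F`, C7 carries a trifluoromethyl group and a hydrogen, and it is double-bonded to C8, which again carries only an oxygen besides. The labels are worth keeping apart: C9 and C8 are the two central carbons, C1 and C7 the two carbons with substituents.

Which bonds have to change? C1-C8 forms, C9-C7 forms, C1-C9 drops to a single bond and C7-C8 drops to a single bond. Each new bond joins a substituted carbon of one molecule to the central carbon of the other. The product `O=[C:9]1[C@H:1](F)[C:8](=O)[C@@H:7]1C(F)(F)F` is a ring of four carbon atoms. Going round it one meets C9, C1, C8 and C7, so the two carbons that bear oxygen stand across from each other. The step drawn here, read from left to right, is a [2+2] cycloaddition of two ketenes to a cyclobutane-1,3-dione.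

What cannot be read off the drawing? The height of the barrier, its place on the path, and the way the two new bonds share out the change. What should the two substituents do to these?

The forecaster reasoned that the trifluoromethyl group would make C8 a very good electrophile and C7 a poor nucleophile. The forecaster thought that the fluorine would leave C1 a reasonable nucleophile. C1 should then attack C8 to make the first contact, and C7 should capture C9 to close the ring. The forecaster expected that C1-C8 would lead at the transition state and that C9-C7 would still be long. The path should therefore run in two stages, with C1-C8 forming up to and through the single transition state and C9-C7 closing on the far side. The forecaster judged that the transition state would be central, neither early nor late. It reasoned that the small partners and the activated C8 should ease the barrier. The forecaster also thought that closing the ring should cost energy.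

What does the calculation say to each of these claims? Two conventions have to be fixed before any value means anything. Energies are given in electronic energy at B3LYP-D3(BJ)/def2-SVP in the gas phase, unless something else is named, and a barrier is counted from the complex of the two partners. The bond orders are of Wiberg's kind, in the IAO basis.

Where on the path does the energy reach its top? The transition state comes at 25% of the stretch of the path in which the bonds change. What do the two new bonds look like at that point, and how much bond order does each carry? 25% into the stretch of the path in which the bonds change, the electronic energy at B3LYP-D3(BJ)/def2-SVP in the gas phase stands at 14.7 kcal/mol above the complex of the two partners; C1-C8 is 1.82 Å long (bond order 0.52), C9-C7 is 2.84 Å long (0.10). Which of the two stands further on there? At the transition state, C1-C8 is further along than C9-C7.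

How high is that point? It marks a barrier in electronic energy above the complex of the two partners at B3LYP-D3(BJ)/def2-SVP in the gas phase that comes to 14.7 kcal/mol. Beside it stands a barrier in electronic energy above the complex of the two partners at ωB97M-V/def2-TZVP//B3LYP-D3(BJ)/def2-SVP in the gas phase that comes to 16.9 kcal/mol. The blind forecast of 24.0 kcal/mol for the barrier in electronic energy above the complex of the two partners at B3LYP-D3(BJ)/def2-SVP in the gas phase lies 9.3 kcal/mol over the calculated value. Turning to the position of the transition state on the path, the blind forecast that the transition state would be central does not hold: judged by how far the bond changes have come, the transition state is early.

Do the two bonds change together or one after the other? A single point cannot answer that, so each bond needs its own mark along the path. C1-C8 reaches half of its change at 23% of the stretch of the path in which the bonds change. C9-C7 reaches half of its change at 61% of that stretch. For the sequence, the blind forecast that C1-C8 would change before C9-C7 along the path holds: along the path C1-C8 changes before C9-C7. The shape of the path remains open: the forecast that the path would run in two stages does not hold: along the path the bonds change in one stage.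

The ring is the next thing to inspect: how long is C9-C7 on the other side of the transition state, and how much bond order does C1-C8 carry there? 74% into the stretch of the path in which the bonds change, the electronic energy at B3LYP-D3(BJ)/def2-SVP in the gas phase stands at 2.4 kcal/mol above the complex of the two partners; C1-C8 is 1.57 Å long (bond order 0.84), C9-C7 is 2.04 Å long (0.58). At 74% of that stretch the path is not yet at its end: the energy there lies 30.6 kcal/mol above the minimum at the product end of the path. The calculation finds a reaction energy of -28.2 kcal/mol in electronic energy between the minima at the two ends of the path at B3LYP-D3(BJ)/def2-SVP in the gas phase.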